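`C[c:8]1[n:6][n:7][n:2](-c2ccccc2C(F)(F)F)[n:1]1`

A methyl group sits on C8, the one carbon of the five-membered ring. The phenyl ring on N2 carries a trifluoromethyl group in the ortho position. N1 lies between C8 and N2 on one side of the ring, and N6 and N7 lie between them on the other. The step as drawn is `C[c:8]1[n:6][n:7][n:2](-c2ccccc2C(F)(F)F)[n:1]1>>C[C:8]#[N+:1][N-:2]c1ccccc1C(F)(F)F.[N:6]#[N:7]`.

As drawn, from left to right, this step is a loss of dinitrogen from a 2,5-disubstituted tetrazole to a nitrile imine.

Which bonds have to go? C8-N6 and N2-N7 break. N6 and N7 leave as dinitrogen, while C8, N1 and N2 stay together and keep the methyl group and the aryl ring.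

What should that cost on the way up? The forecaster reasoned that both breaking bonds were part of a delocalised, stabilised ring. It reasoned that the transition state would sacrifice much of that stabilisation. The forecaster expected the triple bond of the new dinitrogen to be only partly formed there. It thought the methyl group would do little and that the trifluoromethyl group would have a small net influence.

And what should the end of the path look like? The forecaster reasoned that dinitrogen would be an extremely stable product. It reasoned that the nitrile imine would be a high-energy, reactive dipole and that the ring would be lost. The forecaster expected the balance to be uphill in electronic energy.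

How high is the barrier, then? For the numbers here, energies are given in electronic energy at ωB97M-V/def2-TZVP//B3LYP-D3(BJ)/def2-SVP in the gas phase, unless something else is named, and a barrier is counted from the minimum at the reactant end of the path. The calculation finds a barrier in electronic energy above the minimum at the reactant end of the path at ωB97M-V/def2-TZVP//B3LYP-D3(BJ)/def2-SVP in the gas phase that comes to 43.6 kcal/mol. The blind forecast of 44.0 kcal/mol for the barrier in electronic energy above the minimum at the reactant end of the path at ωB97M-V/def2-TZVP//B3LYP-D3(BJ)/def2-SVP in the gas phase came out 0.4 kcal/mol too high, which counts as a hit.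

Does one saddle point carry one number? With the saddle point and the minima on both sides kept as optimised at B3LYP-D3(BJ)/def2-SVP, the barrier in electronic energy above the minimum at the reactant end of the path in the gas phase comes to 35.0 kcal/mol at B3LYP-D3(BJ)/def2-SVP, 32.2 kcal/mol at B3LYP-D3(BJ)/def2-TZVP, 44.0 kcal/mol at M06-2X/6-31G(d) and 43.6 kcal/mol at ωB97M-V/def2-TZVP.

Two of these gaps can be stated as shifts. Set against B3LYP-D3(BJ)/def2-SVP, B3LYP-D3(BJ)/def2-TZVP//B3LYP-D3(BJ)/def2-SVP lowers the barrier, counted from the minimum at the reactant end of the path, by 2.8 kcal/mol, both in electronic energy in the gas phase. In the same way, set against B3LYP-D3(BJ)/def2-SVP, M06-2X/6-31G(d)//B3LYP-D3(BJ)/def2-SVP raises the barrier, counted from the minimum at the reactant end of the path, by 9.0 kcal/mol, both in electronic energy in the gas phase.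

Where does the step lead? The path ends with a 13.0 kcal/mol reaction energy in electronic energy between the minima at the two ends of the path at B3LYP-D3(BJ)/def2-SVP in the gas phase. It also ends with a 16.0 kcal/mol reaction energy in electronic energy between the minima at the two ends of the path at ωB97M-V/def2-TZVP//B3LYP-D3(BJ)/def2-SVP in the gas phase. The blind forecast of 24.0 kcal/mol for the reaction energy in electronic energy between the minima at the two ends of the path at ωB97M-V/def2-TZVP//B3LYP-D3(BJ)/def2-SVP in the gas phase came out 8.0 kcal/mol too high.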